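The pyridine ring with its pyrrolidine arm on a methylene, the methyl ester, the carbene and the bromide stay in place on both sides of this step. I write the step out. `[Pd:3]([C@@H:2]([CH2:6]c1ccc(CN2CCCC2)cn1)C(=O)OC)(<-[C:4]1N(C(C)=C(C)N1C)C)[Br:1]>>[PdH:3]<-1(<-[C:4]2N(C)C(C)=C(N2C)C)(<-[CH:6](=[CH:2]1C(OC)=O)c1ncc(CN2CCCC2)cc1)[Br:1]` The step is the loss of a beta hydrogen from a palladium alkyl to the metal. I note my tools at once. The source of both geometries and energies is OrbMol v2, a neural network potential. I read the metal first. At the start Pd3 holds a tetramethyl imidazolylidene carbene and bromide. At the start C2 carries the ester and a single bond to Pd3. C6 carries H6, a second hydrogen and the pyridine ring, joined through the ring carbon beside the ring nitrogen. That ring nitrogen stays off the metal on both sides. At the end C2 and C6 share a double bond. Then I follow the atoms that move. By the drawing, Pd3-H6 forms, and C6-H6 breaks; C6 joins Pd3 as part of the bound alkene.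

Three things stay open for me. Does the metal already touch the moving hydrogen? Though it is not drawn, at the start H6 and C6 are already held by Pd3, an agostic contact. What lies opposite what on the metal? On Pd3, C2 lies opposite C4 at the start and the former H6 opposite Br1 at the end; forms with the ligands rearranged were not computed. Where do the ester and the pyridine ring end up? At the end the two groups on the bound alkene stand on opposite sides of the double bond.

Now the shape at the three points. I begin with the atom in flight. C6-H6 is 1.21 Å before the step and 1.66 Å in the transition state. Its new partner comes next. Pd3-H6 is 1.56 Å at the saddle point and 1.54 Å after the step. I turn to the carbon fragment on the metal. Pd3-C6 moves from 2.27 Å before the step to 2.21 Å at the saddle point. Pd3-C2 is 2.12 Å in the transition state, against 2.04 Å before the step and 2.23 Å after the step. Inside that fragment I check the bond that becomes the alkene. C2-C6 passes from 1.48 Å through 1.41 Å in the transition state to 1.37 Å. The spectators get their turn. Pd3-C4 is 2.03 Å at the saddle point, against 2.06 Å before the step and 1.98 Å after the step. At the saddle point Pd3-Br1 stands at 2.50 Å; it is 2.44 Å before the step and 2.54 Å after the step. At the saddle point the angle C2-Pd3-Br1 comes to 96°; it is 99° before the step and 86° after the step.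

I need another note before the numbers. OrbMol v2 approximates ωB97M-V/def2-TZVPD; a small network trained at this level on similar steps corrected its electronic energies. Now the energies. The zero is the first minimum, in gas-phase electronic energy, if nothing else is said. I read a climb of 2.6 kcal/mol in electronic energy to the saddle point and a free energy barrier of 1.4 kcal/mol at 298 K and one atmosphere (low modes treated after Grimme). A single initial conformer underlies the barrier. The end point comes next. The second minimum sits 1.3 kcal/mol below the first in electronic energy. In free energy at 298 K, the end minus the start is -2.5 kcal/mol. I attach some caveats to these figures. The correction enters the electronic energy only, and the thermal terms are the potential's own. The second caveat concerns the moving atom. Zero-point energy is not part of the electronic energies, while a hydrogen moves in this step. The third concerns the size of the numbers. One barrier of the step, forward or back, lies near the method's error. My walk stops at this single step. The earlier and later steps of the cycle were not calculated.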